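`N#CC[C:3](CC#N)=[C:4]=O.CO[C:9]#[CH:8]`

Look at the left side of this reaction: two cyanomethyl groups sit on C3, and a methoxy group sits on C9, `N#CC[C:3](CC#N)=[C:4]=O.CO[C:9]#[CH:8]>>CO[C:9]1=[CH:8][C:3](CC#N)(CC#N)[C:4]1=O`. As drawn, from left to right, this step is a [2+2] cycloaddition of a ketene with an alkyne to a cyclobutenone.

What is each molecule, then? On the left you have `N#CC[C:3](CC#N)=[C:4]=O`, the ketene, with C3 double-bonded to C4 and C4 double-bonded to oxygen. Each cyanomethyl group is a methylene carrying a cyano group, and it is the methylene that stands on C3. Beside it you have `CO[C:9]#[CH:8]`, the alkyne, with C9-C8 as its triple bond and a hydrogen on C8. On the right you have a single molecule, `CO[C:9]1=[CH:8][C:3](CC#N)(CC#N)[C:4]1=O`, the cyclobutenone. It holds a four-membered ring of C3, C4, C9 and C8.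

Which bonds are new? C3-C8 forms, and C4-C9 forms. Which bonds are gone? You can find no pair of atoms that is bonded on the left and unbonded on the right. What you do find is this: C3-C4 drops to a single bond, and C9-C8 drops from a triple to a double bond.

Which end of the alkyne meets which end of the ketene? C4, the carbonyl carbon of the product, has the methoxy-bearing C9 as its new neighbour, and C3, now a quaternary carbon, has C8, the carbon with the hydrogen.

In this class two molecules become one; the two reaction energies told here are taken between the separate, relaxed molecules of the two sides, as the product side's energy less the reactant side's; energies, geometries and harmonic frequencies alike come from B3LYP-D3(BJ)/def2-SVP, gas phase. This step has an electronic reaction energy of -58.4 kcal/mol; with zero-point energy it stands at -54.5 kcal/mol: a correction of +3.9 kcal/mol. Every vibration keeps some energy even at absolute zero, its zero-point energy, and the correction is the change of that energy; where two molecules join, part of their translation and rotation turns into new vibrations, which add to the product side's zero-point energy. Taking every class together, over 30,156 computed steps in which two molecules become one, none larger than 28 non-hydrogen atoms, the correction has a median of +4.5 kcal/mol, and four in five lie between +3.4 kcal/mol and +5.6 kcal/mol; so the rule by the count of molecules reads, for a step of no known class: its electronic reaction energy plus 4.5 kcal/mol, with 1.1 kcal/mol as the margin. That count is mostly of cycloadditions, though, and a whole class of any kind can lie outside its margin. For the 108 steps counted in this class alone the correction has a median of +3.9 kcal/mol and spans +3.4 kcal/mol to +5.1 kcal/mol in four cases of five; the step told here stands inside that range. The reaction energy with zero-point energy of a further step of this class is estimated as its electronic reaction energy plus 3.9 kcal/mol, the margin being 1.2 kcal/mol (how far that range reaches from its median: at least four in five of the counted steps stay within that margin); the two margins come from how far the corrections scatter; the error of the level itself is in neither. Worked on this step, the rule by the count of molecules gives -53.9 kcal/mol; the calculation has -54.5 kcal/mol; the two lie 0.6 kcal/mol apart, inside the count's margin of 1.1 kcal/mol. With the class's median, -58.4 kcal/mol plus 3.9 kcal/mol, the estimate for this step, -54.5 kcal/mol, meets the computed value to the tenth; of the two the class's rule lands nearer.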